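The reactant is an allyl vinyl ether: a crotyl group is joined through an ether oxygen to a vinyl group whose far carbon bears a nitro group. The product is an aldehyde with the nitro group on the carbon next to the formyl group and a terminal vinyl group one carbon further on. `C/[CH:3]=[CH:2]\[CH2:1][O:5]/[CH:8]=[CH:6]/[N+](=O)[O-]>>C[C@@H:3]([CH:2]=[CH2:1])[C@@H:6]([N+](=O)[O-])[CH:8]=[O:5]` In the drawing C6-C3 forms and O5-C1 breaks, and the reacting atoms form a ring of six atoms at the transition state, a boat.

Atom by atom, the IAO charge, at B3LYP-D3(BJ)/def2-SVP, in e at the reactant end of the path, then at the transition state, then at the product end: C6 -0.21, -0.18, -0.09; C8 0.12, 0.17, 0.26; O5 -0.29, -0.41, -0.34; C1 -0.05, -0.11, -0.29; C2 -0.17, -0.17, -0.13; C3 -0.11, -0.01, -0.09. O5 is the ether oxygen of the reactant, placed between the allylic methylene group and the vinyl carbon, and it becomes the oxygen of the formyl group; on the way to the transition state O5 has become more negative by 0.12 e: the largest such shift among the labelled atoms. The larger part of the shift in charge on the labelled atoms takes place after the transition state.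

Once more in the order reactant end of the path, transition state, product end, the bonds that change have these Wiberg orders (IAO basis, at B3LYP-D3(BJ)/def2-SVP): C6-C3 0.00, 0.23, 0.96; O5-C1 0.91, 0.32, 0.00; C8-O5 1.17, 1.50, 1.96; C1-C2 1.03, 1.45, 1.97; C6-C8 1.68, 1.39, 0.95; C2-C3 1.91, 1.48, 1.01. O5-C1 is the bond from the ether oxygen to the allylic methylene carbon, and C6-C3 joins the carbon that bears the nitro group to the alkene carbon that bears the methyl group; of the bonds that form or break, O5-C1, which breaks, has come furthest at the transition state, 65% of its change in bond order, and C6-C3, which forms, least, 24%. In the mode that belongs to the single imaginary frequency of 357i cm-1 at the transition state, O5-C1 has the largest share of the stretching of the two forming and breaking bonds: 55%. Reactant end of the path, transition state, product end: in that order, the sum of the Wiberg orders of the changing bonds that end at one atom: O5 (O5-C1 and C8-O5): 2.08, 1.82, 1.96, the transition state's the lowest of the three. For this rearrangement of the nitro-substituted allyl vinyl ether the calculation gives a barrier of 36.1 kcal/mol in electronic energy above the reactant at its lowest located minimum at ωB97M-V/def2-TZVP//B3LYP-D3(BJ)/def2-SVP in the gas phase.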